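In `[CH:9]#[CH:8].CCO[BH:6]OCC>>CCO[B:6](OCC)[CH:9]=[CH2:8]`, which bonds change? C9-B6 and C8-H6 form, and B6-H6 breaks. The step drawn here, read from left to right, is a hydroboration of an alkyne by a free monomeric borane, boron and hydrogen adding to one side over four centres. What are the two molecules? `[CH:9]#[CH:8]` is ethyne, with C9 and C8 joined by a triple bond and one hydrogen on each carbon. `CCO[BH:6]OCC` is diethoxyborane: B6 bears H6 and two ethoxy groups, each attached through its oxygen. And what is new in the product, `[CH2:8]=[CH:9][B:6](OCC)OCC`? C9 now bears B6 beside its own hydrogen, C8 bears the former H6 beside its own hydrogen, and you find C9-C8 drawn as a double bond. What does boron hold at the end? B6 carries C9 in the place of H6, next to its two ethoxy groups. Counted from the separated molecules: electronic energies, gas phase, geometries from B3LYP-D3(BJ)/def2-SVP throughout. The barrier of this step: 38.8 kcal/mol at B3LYP/def2-SVP; 33.2 kcal/mol at B3LYP-D3(BJ)/def2-SVP; the move, -5.6 kcal/mol. The median move among 126 steps of its class computed alike is -6.3 kcal/mol; eight of ten of those steps lie between -8.4 kcal/mol and -5.3 kcal/mol: this step lies inside that span. The class's median added to the barrier at B3LYP/def2-SVP estimates the barrier at B3LYP-D3(BJ)/def2-SVP for a next step computed alike, 2.1 kcal/mol being the allowance: eight of ten or more of the steps counted came within the allowance. Before anything is added, this step's two barriers stand 5.6 kcal/mol apart; adding the median gives 32.5 kcal/mol and leaves 0.7 kcal/mol: within the allowance. This step is one of the 126 steps counted.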